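`C=C[C:6]#[N+:9][O-:3].O=C1C=C(F)C(=O)[CH:7]=[CH:5]1`
`C=C[C:6]#[N+:9][O-:3].O=C1C=CC(=O)[CH:10]=[C:2]1F`

Start with the groups on the reacting atoms. One molecule, `C=C[C:6]#[N+:9][O-:3]`, is a chain of carbon, nitrogen and oxygen with a formal plus on N9 and a formal minus on O3, and its carbon end C6 carries a vinyl group. The other, `O=C1C=CC(=O)C(F)=C1`, is a six-membered ring with two carbonyl groups set opposite each other and two ring double bonds between them. One double bond joins C5 and C7, each with a hydrogen. The other joins C2 and C10: C2 bears the fluorine and C10 a hydrogen. Each of these four carbons stands next to a carbonyl group, and the carbonyl group beside C7 is also bonded to C2.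

Which bonds can form? Either ring double bond can take up the two ends of the chain, and C6 can go to either of its carbons, with O3 on the other. On path 2, C6-C7 and O3-C5 form, giving `C=C[C:6]1=[N:9][O:3][C@H:5]2C(=O)C=C(F)C(=O)[C@@H:7]12`. On path 3, C6-C2 and O3-C10 form, giving `C=C[C:6]1=[N:9][O:3][C@@H:10]2C(=O)C=CC(=O)[C@:2]12F`. On path 1, C6-C5 and O3-C7 form, giving `C=C[C:6]1=[N:9][O:3][C@H:7]2C(=O)C(F)=CC(=O)[C@@H:5]12`. On path 4, C6-C10 and O3-C2 form, giving `C=CC1=NO[C@]2(F)C(=O)C=CC(=O)[C@H]12`. At each transition state the reacting atoms form a ring of five atoms.

What should separate the four? The forecaster reasoned that the choice of double bond would come first. It expected that the fluorine lone pairs would push electron density into the double bond of C2 and C10, and it thought that this would raise the empty orbital and make a poorer partner. Paths 1 and 2 should sit below paths 3 and 4. Path 4 should keep C6 away from the fluorine, and the forecaster judged that a carbon bearing both fluorine and oxygen would be stabilising. Path 3 would force C6 onto C2 and should create a quaternary centre with a less favourable orbital match. The forecaster thought that the fluorine would make the carbonyl group beside C7 more withdrawing and, mistakenly, that C7 would become slightly more electrophilic; a stronger pull from that carbonyl group would make the far carbon, C5, the more electrophilic one. On that premise about C7, the forecaster expected that O3 would prefer C7, and that path 2 would lie marginally above path 1.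

The level is ωB97M-V/def2-TZVP//B3LYP-D3(BJ)/def2-SVP in the gas phase and the energies are given in electronic energy, unless something else is named; a barrier is counted from the separated molecules. The sequence of the four: the blind forecast that the barriers would rise in the order path 1, path 2, path 4 and path 3 holds as far as the calculation tells them apart: in rising order of the barrier in electronic energy above the separated molecules at ωB97M-V/def2-TZVP//B3LYP-D3(BJ)/def2-SVP in the gas phase: path 1, 8.7 kcal/mol, and path 2, 9.0 kcal/mol, and path 4, 9.5 kcal/mol, about the same; path 3, 13.3 kcal/mol.

How close do the paths on the unfluorinated double bond come? The barrier in electronic energy above the separated molecules at ωB97M-V/def2-TZVP//B3LYP-D3(BJ)/def2-SVP in the gas phase of path 1 and that of path 2 lie 0.3 kcal/mol apart, which counts as about the same. Path 1 and path 2 lie too close to name a winner. Now the two paths on the fluorinated double bond. The barrier in electronic energy above the separated molecules at ωB97M-V/def2-TZVP//B3LYP-D3(BJ)/def2-SVP in the gas phase of path 1 and that of path 4 lie 0.8 kcal/mol apart, which counts as about the same. And the barrier in electronic energy above the separated molecules at ωB97M-V/def2-TZVP//B3LYP-D3(BJ)/def2-SVP in the gas phase of path 3 lies 4.6 kcal/mol above that of path 1.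

How far have the new bonds come at these saddle points? The bond orders are of Wiberg's kind, in the IAO basis and the charges are IAO charges, at B3LYP-D3(BJ)/def2-SVP. The transition state is early in all four paths. Take the paths in turn. The two forming bonds have made 31% of their change in bond order on average at the transition state of path 2, with a synchronicity of 0.91 at the transition state of path 2. The two forming bonds have made 33% of their change in bond order on average at the transition state of path 3, with a synchronicity of 0.87 at the transition state of path 3. The two forming bonds have made 30% of their change in bond order on average at the transition state of path 1, with a synchronicity of 0.85 at the transition state of path 1. The two forming bonds have made 27% of their change in bond order on average at the transition state of path 4, with a synchronicity of 0.80 at the transition state of path 4.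

Where does the charge sit on the reacting atoms? Path 2 has a charge of -0.27 e on O3 at the transition state of path 2, a charge of -0.20 e on C7 and a charge of -0.13 e on C5. Path 3, with C6 going to the carbon that bears fluorine, has a charge of -0.26 e on O3 at the transition state of path 3, a charge of 0.23 e on C2 and a charge of -0.17 e on C10. Path 1 has a charge of -0.27 e on O3 at the transition state of path 1, a charge of -0.19 e on C5 and a charge of -0.14 e on C7. Path 4, with O3 going to that carbon, has a charge of -0.29 e on O3 at the transition state of path 4, a charge of -0.24 e on C10 and a charge of 0.30 e on C2.

How do the four products stand against the separated molecules? In rising order of the reaction energy in electronic energy between the separate, relaxed molecules of the two sides at ωB97M-V/def2-TZVP//B3LYP-D3(BJ)/def2-SVP in the gas phase: path 4, -49.2 kcal/mol; path 1, -42.4 kcal/mol, and path 2, -42.1 kcal/mol, about the same; path 3, -39.0 kcal/mol.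

What barriers come from the geometry's own level? Path 2 has a 4.3 kcal/mol barrier in electronic energy above the separated molecules at B3LYP-D3(BJ)/def2-SVP in the gas phase on path 2. Path 3 comes to an 8.5 kcal/mol barrier in electronic energy above the separated molecules at B3LYP-D3(BJ)/def2-SVP in the gas phase on path 3. Path 1 shows a 3.7 kcal/mol barrier in electronic energy above the separated molecules at B3LYP-D3(BJ)/def2-SVP in the gas phase on path 1. Path 4 has a 4.9 kcal/mol barrier in electronic energy above the separated molecules at B3LYP-D3(BJ)/def2-SVP in the gas phase on path 4.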